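Let us start at the board with the two partners and the groups they carry, so here is the step as drawn: `Fc1c(F)c(F)c([N:8]=[N+:9]=[N-:7])c(F)c1F.CC(=O)[C:1]#[CH:3]>>CC(=O)[c:1]1[n:8](-c2c(F)c(F)c(F)c(F)c2F)[n:9][n:7][cH:3]1`. On the azide, N8 carries the pentafluorophenyl ring, N9 in the middle of the chain has the formal positive charge, and N7 at the end has the formal negative charge. On the alkyne, C1 carries the acetyl group and C3 carries a single hydrogen. Each reacting end has its own neighbour: the aryl ring on one nitrogen, nothing on the other, a carbonyl carbon on one alkyne carbon, a hydrogen on the other. The new bonds drawn are N8-C1 and N7-C3, so the acetyl-bearing carbon meets the aryl-bearing nitrogen. The product carries a five-membered ring, and the two substituents stand on neighbouring ring atoms.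

As drawn, from left to right, this step is a 1,3-dipolar cycloaddition of an azide to an alkyne.

We want to be clear about what we mean when we quote the barrier of this saddle point. Which number do we write on the board first? How far does it move when we keep the structures and change the level? And how far does it move when a solvent continuum surrounds the molecules?

The setting, unless another is named: electronic energy, ωB97M-V/def2-TZVP//B3LYP-D3(BJ)/def2-SVP, the gas phase, with a barrier measured from the separated molecules. For this saddle point, the calculation finds a barrier of 14.2 kcal/mol at ωB97M-V/def2-TZVP//B3LYP-D3(BJ)/def2-SVP in the gas phase, in electronic energy, above the separated molecules.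

Now we hold the structures still and change only the level. Level after level on the same structures (the saddle point and the minima on both sides, from B3LYP-D3(BJ)/def2-SVP), the barrier in electronic energy above the separated molecules in the gas phase reads 7.9 kcal/mol at B3LYP-D3(BJ)/def2-SVP, 13.8 kcal/mol at M06-2X/6-311+G(d,p), 14.4 kcal/mol at ωB97X-D/6-311+G(d,p), 17.1 kcal/mol at ωB97X-D/def2-TZVP and 14.2 kcal/mol at ωB97M-V/def2-TZVP. We can take three of these one at a time beside the level of the geometry. Set against B3LYP-D3(BJ)/def2-SVP, M06-2X/6-311+G(d,p)//B3LYP-D3(BJ)/def2-SVP raises the barrier, counted from the separated molecules, by 5.9 kcal/mol; both barriers are in electronic energy in the gas phase. Next, set against B3LYP-D3(BJ)/def2-SVP, ωB97X-D/6-311+G(d,p)//B3LYP-D3(BJ)/def2-SVP raises the barrier, counted from the separated molecules, by 6.5 kcal/mol; both barriers are in electronic energy in the gas phase. Then, set against B3LYP-D3(BJ)/def2-SVP, ωB97X-D/def2-TZVP//B3LYP-D3(BJ)/def2-SVP raises the barrier, counted from the separated molecules, by 9.2 kcal/mol; both barriers are in electronic energy in the gas phase.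

We turn to the medium, with two continuum models for each of two solvents. At B3LYP-D3(BJ)/def2-SVP, in electronic energy, a conductor-like polarizable continuum model of acetonitrile in place of the gas phase raises the barrier, counted from the separated molecules, by 2.9 kcal/mol. Beside that, at B3LYP-D3(BJ)/def2-SVP, in electronic energy, the SMD (solvation model based on density) continuum model of acetonitrile in place of the gas phase raises the barrier, counted from the separated molecules, by 1.7 kcal/mol. Now the other solvent. At B3LYP-D3(BJ)/def2-SVP, in electronic energy, a conductor-like polarizable continuum model of toluene in place of the gas phase raises the barrier, counted from the separated molecules, by 1.6 kcal/mol. Last, at B3LYP-D3(BJ)/def2-SVP, in electronic energy, the SMD (solvation model based on density) continuum model of toluene in place of the gas phase moves the barrier, counted from the separated molecules, by 0.5 kcal/mol: the two values count as about the same.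

Where does the step lead? The step shows a reaction energy of -65.4 kcal/mol at B3LYP-D3(BJ)/def2-SVP in the gas phase, in electronic energy, between the minima at the two ends of the path. The calculation gives a reaction energy of -68.1 kcal/mol at ωB97M-V/def2-TZVP//B3LYP-D3(BJ)/def2-SVP in the gas phase, in electronic energy, between the minima at the two ends of the path.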